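The forecaster thought first of the bend that the triple bond would have to make in `C[C:5]1=[N+:4]([O-:6])CCC1.C1COC([C:3]#[CH:1])O1>>C[C@@:5]12CCC[N:4]1[O:6][CH:1]=[C:3]2C1OCCO1`. The step drawn here, read from left to right, is a 1,3-dipolar cycloaddition of a nitrone to an alkyne. Partner A is `C[C:5]1=[N+:4]([O-:6])CCC1`, which bears N4, C5 and O6, and partner B is `[CH:1]#[C:3]C1OCCO1`, which bears C1 and C3.

What can the drawing alone settle? C5 carries a methyl group and sits in the five-membered ring of partner A, where it is double-bonded to N4. N4 bears the formal positive charge, and O6 on N4 bears the formal negative one. In partner B, C1 is the terminal carbon with its hydrogen, and C3 carries the dioxolane ring. Two bonds form, C5-C3 and O6-C1. C5-N4 drops to a single bond, and C3-C1 is drawn triple in partner B and double in the product. In the product, N4, O6, C1, C3 and C5 make up a new five-membered ring.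

The rest of the forecast had to come from reasoning. The forecaster reasoned that bending the linear triple bond would be the main cost. It judged that the dioxolane group would neither strongly withdraw nor strongly donate, and it expected scant electronic acceleration. The methyl group on C5 and the ring fusion were thought to add cost at the new centre. The forecaster inferred its barrier from these costs. At the saddle point, C5-C3 was expected to be the shorter of the two forming bonds, and O6-C1 was expected to be the longer. The forecaster reasoned that the two new bonds would make the step exothermic, and that bonds still long at the saddle point would mark an early transition state.

The sceptic's first demand is geometry: where do the atoms stand at the saddle point? For the carbon-carbon contact, the optimised structure has a C5-C3 distance of 2.27 Å at the transition state, set beside a C5-C3 distance of 1.52 Å at the product end of the path. The blind forecast of 2.20 Å for C5-C3 at the transition state is 0.07 Å shorter than the calculated value and counts as a hit. The carbon-oxygen contact needs the same check, and there the structure has an O6-C1 distance of 2.01 Å, set beside an O6-C1 distance of 1.35 Å at the product end of the path. The blind forecast of 2.40 Å for O6-C1 at the transition state is 0.39 Å longer than the calculated value. The guess that C5-C3 would be the shorter of the two forming bonds does not hold: O6-C1 is the shorter.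

Distances alone leave open how much bonding exists at those separations, and that needs a definition before it needs a value: bond orders are Wiberg bond orders in the IAO basis and charges are IAO charges, at B3LYP-D3(BJ)/def2-SVP. For the two new bonds, the bond order of C5-C3 at the transition state, 0.30, is smaller than that of O6-C1, 0.37. The bonds already present in the partners stand at a bond order of 1.35 for C5-N4 at the transition state, a bond order of 2.45 for C3-C1 and a bond order of 1.21 for N4-O6. C5-C3 has covered 31% of the way to its product bond order, and O6-C1 has covered 33% of the way to its product bond order. The two forming bonds have made 32% of their change in bond order on average. The blind forecast that the transition state would be early holds: the transition state is early. At the transition state, O6-C1 and C5-C3 are about equally far along, with a synchronicity of 0.96 at the transition state. Along the path the bonds change in one stage.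

Has any charge crossed between the partners at this point? Partner A has given up 0.10 e of charge at the transition state, and partner B has taken up 0.10 e of charge at the transition state. On the oxygen end, the calculation has O6 with a charge of -0.55 e at the reactant end of the path, and next O6 with a charge of -0.41 e at the transition state. Which pairing of frontier orbitals has the smaller gap? The gap from the HOMO of partner B to the LUMO of partner A at B3LYP-D3(BJ)/def2-SVP, 7.1 eV, is larger than the gap from the HOMO of partner A to the LUMO of partner B at B3LYP-D3(BJ)/def2-SVP, 6.1 eV.

Only the energies remain, and their terms must be fixed before any value can mean anything: unless something else is named, barriers are counted from the complex of the two partners and given in electronic energy, in the gas phase, at ωB97M-V/def2-TZVP//B3LYP-D3(BJ)/def2-SVP. How much energy separates the two ends of the path? The calculation arrives at a reaction energy that comes to -42.0 kcal/mol in electronic energy between the minima at the two ends of the path at ωB97M-V/def2-TZVP//B3LYP-D3(BJ)/def2-SVP in the gas phase. Does a surrounding medium matter for the climb? Going from the gas phase to the SMD (solvation model based on density) continuum model of toluene at B3LYP-D3(BJ)/def2-SVP, in electronic energy, raises the barrier, counted from the complex of the two partners, by 1.2 kcal/mol. For the polar medium, going from the gas phase to the SMD (solvation model based on density) continuum model of acetonitrile at B3LYP-D3(BJ)/def2-SVP, in electronic energy, raises the barrier, counted from the complex of the two partners, by 1.9 kcal/mol. How high, then, is the barrier itself, and how much does the answer depend on the method? Level after level on the same structures (the saddle point and the minima on both sides, from B3LYP-D3(BJ)/def2-SVP), the barrier in electronic energy above the complex of the two partners in the gas phase reads 16.3 kcal/mol at B3LYP-D3(BJ)/def2-SVP, 19.5 kcal/mol at B3LYP/6-31G(d), 18.2 kcal/mol at ωB97X-D/def2-SVP, 21.7 kcal/mol at ωB97X-D/def2-TZVP and 19.4 kcal/mol at ωB97M-V/def2-TZVP. The blind forecast of 15.0 kcal/mol for the barrier in electronic energy above the complex of the two partners at ωB97M-V/def2-TZVP//B3LYP-D3(BJ)/def2-SVP in the gas phase lies 4.4 kcal/mol under the calculated value.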